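`CN1C[CH2:7][C:3]1(C)[C-:5]=[NH2+:8]`

Let us put the bonds on the board, one by one. C7-C5 forms. C7-C3 breaks. Those are the two changes that the drawings show as made and unmade, and both involve the same methylene carbon, C7.

Here is the starting structure with its labels: `CN1C[CH2:7][C:3]1(C)[C-:5]=[NH2+:8]`. We have a ring of four atoms holding the methylated nitrogen, two methylene groups and the quaternary carbon C3. C3 carries a methyl group and, outside the ring, the carbon C5. As drawn, C5 bears a formal negative charge and is doubly bonded to N8, which bears the formal positive charge and two hydrogens. The product is `CN1C[CH2:7][C:5]([NH2:8])=[C:3]1C`. Now C5 is inside the ring, so the ring has five atoms. N8 is a plain amino group on C5, and the double bond lies between C3 and C5.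

The two remaining changes can be read off the same drawings. C5-N8 drops to a single bond. C3-C5 rises to a double bond. The methylene carbon C7 moves from C3 to its neighbour C5, and at the crossing the three reacting atoms C3, C5 and C7 form a ring of three atoms.

What do we want to know? How high does the energy stand at the top of the path? Where along the path does the transition state lie? Do the four bonds change in one go, or does the path fall into separate parts? And how do the lengths of C7-C5 and C7-C3 look at points near the two ends of the path?

We fix our conventions before we write any number on the board. On the bonding side, by bond order is meant the Wiberg bond order in the IAO basis, by charge the IAO charge. On the energy side, energies are given in electronic energy at B3LYP-D3(BJ)/def2-SVP in the gas phase, unless something else is named, and a barrier is counted from the minimum at the reactant end of the path.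

We begin near the reactant end and look at the triangle, at the two distances from C7. The calculation gives us a point there: 5% into the stretch of the path in which the bonds change, the electronic energy at B3LYP-D3(BJ)/def2-SVP in the gas phase stands at 17.9 kcal/mol above the minimum at the reactant end of the path; C7-C5 is 2.20 Å long (bond order 0.10), C7-C3 is 1.65 Å long (0.88).

Next we look for the top. According to the calculation, the transition state comes at 40% of the stretch of the path in which the bonds change. For its character, judged by how far the bond changes have come, the transition state is early. For each of the two bonds at C7 we can also ask where its midpoint lies. For the new bond the calculation gives that C7-C5 reaches half of its change at 50% of the stretch of the path in which the bonds change. For the old one, C7-C3 reaches half of its change at 45% of that stretch. As to the course of the whole event, along the path the bonds change in one stage.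

Now the height itself. The calculation puts on the path a barrier of 29.5 kcal/mol in electronic energy above the minimum at the reactant end of the path at B3LYP-D3(BJ)/def2-SVP in the gas phase. On the same geometries, the second method gives a barrier of 30.5 kcal/mol in electronic energy above the minimum at the reactant end of the path at ωB97M-V/def2-TZVP//B3LYP-D3(BJ)/def2-SVP in the gas phase.

We go on past the top toward the ring of five atoms. The thing to look at is once more the pair of distances from C7, one to C5 and one to C3, along with the energy. On that side the calculation gives a point: 74% into the stretch of the path in which the bonds change, the electronic energy at B3LYP-D3(BJ)/def2-SVP in the gas phase stands at 10.6 kcal/mol above the minimum at the reactant end of the path; C7-C5 is 1.80 Å long (bond order 0.78), C7-C3 is 2.10 Å long (0.14).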